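Both paths start from one sulfoxide, `C[CH:7](C)[C:2]1([S@:9](C)=[O:3])CCC[CH2:8]1`, and both shed one small sulfur molecule, `C[S:9][OH:3]`. The starting material is a five-membered carbon ring. One ring carbon, C2, carries an isopropyl group and a sulfur, S9, and that sulfur bears a methyl group and the oxygen O3. On either path C2-S9 breaks, S9-O3 drops from a double to a single bond, and O3 picks up a hydrogen. The methyl group on sulfur comes along unchanged, and the ring keeps all five of its atoms. Each path is a single step in which one bond forms and two break.

As a synthetic chemist I see one leaving group and two kinds of neighbouring carbon that can supply the hydrogen. The ring offers a methylene hydrogen, and the reaction as drawn is `CC(C)[C:2]1([S@:9](C)=[O:3])CCC[CH2:8]1>>CC(C)[C:2]1=[CH:8]CCC1.C[S:9][OH:3]`. Here H8-C8 breaks, H8-O3 forms, and C8-C2 rises to a double bond inside the ring, which gives `CC(C)C1=CCCC1`. The isopropyl group offers its methine hydrogen, drawn as `C[CH:7](C)[C:2]1([S@:9](C)=[O:3])CCCC1>>C[C:7](C)=[C:2]1CCCC1.C[S:9][OH:3]`. Here H7-C7 breaks, H7-O3 forms, and C7-C2 rises to a double bond outside the ring, which gives `CC(C)=C1CCCC1`. The two alkenes are isomers: the atoms match, and the double bond stands in a different place.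

That leaves three questions. How far has each hydrogen travelled at its transition state? How high is each barrier? And where do the two transition states differ?

For the transfer itself, a word on terms: by bond order is meant the Wiberg bond order in the IAO basis, by charge the IAO charge, at B3LYP-D3(BJ)/def2-SVP. On where the saddle points sit along their paths, the transition state is central in both paths. Follow the methylene hydrogen as it passes from carbon to oxygen: H8-C8 and H8-O3 are about equally far along at the transition state of the methylene hydrogen path. Now the methine hydrogen on its way to O3: at the transition state of the methine hydrogen path, H7-C7 and H7-O3 are about equally far along.

Next comes the height of each barrier. Here the level is ωB97M-V/def2-TZVP//B3LYP-D3(BJ)/def2-SVP in the gas phase, energies are told in electronic energy and a barrier is measured from the reactant at its lowest located minimum, save where something else is named. Setting the two eliminations side by side, going from the methine hydrogen path to the methylene hydrogen path lowers the barrier in electronic energy above the reactant at its lowest located minimum at ωB97M-V/def2-TZVP//B3LYP-D3(BJ)/def2-SVP in the gas phase by 2.3 kcal/mol, from 35.8 kcal/mol to 33.5 kcal/mol. For the choice between them, the methylene hydrogen path is favoured over the methine hydrogen path, of the paths computed.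

What tells the two transition states apart? Shared ground comes first: the two paths are about the same in the mean share of their change in bond order that the three forming and breaking bonds have made, the charge on C2, the charge on S9, the charge on O3 and the synchronicity, all at the transition state. Now the atoms that differ between the paths. The ring carbon carries a charge of -0.28 e on C8 at the transition state of the methylene hydrogen path, and the isopropyl carbon carries a charge of -0.12 e on C7 at the transition state of the methine hydrogen path. The travelling hydrogen carries a charge of 0.23 e on H8 at the transition state of the methylene hydrogen path in the one case and a charge of 0.22 e on H7 at the transition state of the methine hydrogen path in the other.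

Turning to the products, the reaction energy in electronic energy between the separate, relaxed molecules of the two sides at ωB97M-V/def2-TZVP//B3LYP-D3(BJ)/def2-SVP in the gas phase on the methine hydrogen path, 15.7 kcal/mol, and that on the methylene hydrogen path, 16.0 kcal/mol, are about the same. A final look at the barriers: the barrier in electronic energy above the reactant at its lowest located minimum at B3LYP-D3(BJ)/def2-SVP in the gas phase on the methylene hydrogen path, 20.9 kcal/mol, is lower than that on the methine hydrogen path, 22.8 kcal/mol.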